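Start at the reacting carbon of `CC(C)(C)[C:1](c1ccc(Cl)cc1)=[O+:8][BH3-:4]`: C1 carries a tert-butyl group and a para-chlorophenyl ring, and a double bond joins it to O8. O8 bears a formal positive charge and is joined to B4, which bears a formal negative charge and three hydrogens, one of them named H4. The other side of the step is `CC(C)(C)[C@H:1](c1ccc(Cl)cc1)[O:8][BH2:4]`. As drawn, from left to right, this step is a hydride shift from boron to carbon in the Lewis adduct of a borane and a carbonyl compound.

The molecule on the left is the adduct of borane with a ketone, tert-butyl para-chlorophenyl ketone, held through O8. The molecule on the right is a neutral alkoxyborane, with no formal charge on any atom. Its new bond is H4-C1. B4-H4 breaks, and C1-O8 drops to a single bond. C1 has three neighbours on the left and four on the right: the former H4, O8, the tert-butyl group and the para-chlorophenyl ring. These four differ from each other, which makes C1 a stereocentre, and the product is drawn as one configuration at that carbon. On the right, O8 has two neighbours, C1 and B4, and B4 bears two hydrogens.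

Both levels are run on one set of geometries, from B3LYP-D3(BJ)/def2-SVP; all energies are electronic energies in the gas phase; each reaction energy is taken between the reactant and the product, each at its lowest located minimum. From B3LYP-D3(BJ)/def2-SVP to B3LYP-D3(BJ)/def2-TZVP this step's reaction energy goes from -36.7 kcal/mol to -35.7 kcal/mol; that is a shift of +1.0 kcal/mol. Among the 253 steps counted for this class, the same change of level shifts the reaction energy by +1.1 kcal/mol in the median, by +0.3 kcal/mol to +1.5 kcal/mol in eight of ten; this step is among those counted and lies inside that span. For a further step of this class, add 1.1 kcal/mol to the value at B3LYP-D3(BJ)/def2-SVP, and the result estimates that step's reaction energy at B3LYP-D3(BJ)/def2-TZVP; 0.8 kcal/mol is the margin (how far that span reaches from its median); such a margin covers the move from one level to the other and says nothing of the error left at the second. Applied to this step, the rule turns -36.7 kcal/mol into -35.6 kcal/mol (plus 1.1 kcal/mol), where B3LYP-D3(BJ)/def2-TZVP gives -35.7 kcal/mol, a gap of 0.1 kcal/mol, inside the margin.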